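Consider the step `C1CC1[C:1]([CH:3]=[CH2:6])=[CH2:4].C[C:8]([N+](=O)[O-])=[CH2:5]>>C[C@:8]1([N+](=O)[O-])[CH2:6][CH:3]=[C:1](C2CC2)[CH2:4][CH2:5]1`. In the diene `[CH2:6]=[CH:3][C:1](=[CH2:4])C1CC1`, the cyclopropyl ring sits on C1, an inner carbon that is joined to the methylene end C4. The other inner carbon, C3, bears a hydrogen and is joined to the methylene end C6. In `[CH2:5]=[C:8](C)[N+](=O)[O-]`, the nitro group and a methyl group both stand on C8, while its partner in the double bond, C5, is a methylene end. Two bonds form, C6-C8 and C4-C5, and they close a ring of six atoms in the product `C[C@:8]1([N+](=O)[O-])[CH2:6][CH:3]=[C:1](C2CC2)[CH2:4][CH2:5]1`. C3-C1 rises to a double bond, while C6-C3, C1-C4 and C8-C5 each drop to a single bond. The cyclopropyl ring stays on C1, and C8 keeps both of its groups.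

The step drawn here, read from left to right, is a Diels-Alder reaction. The transition state treated here is the exo one, with the nitro group as the reference, and its reacting atoms form a ring of six atoms.

How high is the barrier of this step? From which starting point is it counted, and how far does its value move with the level of theory and the medium? To fix the terms of the discussion, unless the sentence names something else, read every energy as electronic energy at ωB97M-V/def2-TZVP on geometries from B3LYP-D3(BJ)/def2-SVP in the gas phase and every barrier as measured from the separated molecules. On that footing the step has a barrier that comes to 16.3 kcal/mol in electronic energy above the separated molecules at ωB97M-V/def2-TZVP//B3LYP-D3(BJ)/def2-SVP in the gas phase.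

The two partners also form a complex, and this minimum at the reactant end of the path is a zero of its own. The same saddle point then carries a barrier that comes to 19.3 kcal/mol in electronic energy above the complex of the two partners at ωB97M-V/def2-TZVP//B3LYP-D3(BJ)/def2-SVP in the gas phase. How far apart do the two zeros lie at the level of the geometries? Counted from the complex of the two partners the barrier in electronic energy at B3LYP-D3(BJ)/def2-SVP in the gas phase is 4.5 kcal/mol higher than counted from the separated molecules. The depth of the complex is no sharp number here: in a double-zeta basis close partners borrow each other's basis functions, and that lowers both the complex and the transition state by a few kcal/mol against the separated molecules.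

The method is the next variable. Turning to the level of theory, keeping the structures of the saddle point and of the minima on both sides as B3LYP-D3(BJ)/def2-SVP gave them, the barrier in electronic energy above the separated molecules in the gas phase is 8.3 kcal/mol at B3LYP-D3(BJ)/def2-SVP, 11.9 kcal/mol at B3LYP-D3(BJ)/def2-TZVP, 12.8 kcal/mol at M06-2X/6-311+G(d,p), 14.7 kcal/mol at M06-2X/def2-TZVP and 16.3 kcal/mol at ωB97M-V/def2-TZVP. Set against the level of the geometries, going from B3LYP-D3(BJ)/def2-SVP to B3LYP-D3(BJ)/def2-TZVP//B3LYP-D3(BJ)/def2-SVP, in electronic energy in the gas phase, raises the barrier, counted from the separated molecules, by 3.6 kcal/mol. In the next case, going from B3LYP-D3(BJ)/def2-SVP to M06-2X/6-311+G(d,p)//B3LYP-D3(BJ)/def2-SVP, in electronic energy in the gas phase, raises the barrier, counted from the separated molecules, by 4.5 kcal/mol. For the remaining comparison, going from B3LYP-D3(BJ)/def2-SVP to M06-2X/def2-TZVP//B3LYP-D3(BJ)/def2-SVP, in electronic energy in the gas phase, raises the barrier, counted from the separated molecules, by 6.4 kcal/mol.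

The medium comes last, and two continuum models are available for each of two solvents. Going from the gas phase to a conductor-like polarizable continuum model of toluene at B3LYP-D3(BJ)/def2-SVP, in electronic energy, moves the barrier, counted from the separated molecules, by 0.6 kcal/mol: the two values count as about the same. With the second model, going from the gas phase to the SMD (solvation model based on density) continuum model of toluene at B3LYP-D3(BJ)/def2-SVP, in electronic energy, moves the barrier, counted from the separated molecules, by 0.5 kcal/mol: the two values count as about the same. For the other solvent, going from the gas phase to a conductor-like polarizable continuum model of acetonitrile at B3LYP-D3(BJ)/def2-SVP, in electronic energy, lowers the barrier, counted from the separated molecules, by 1.3 kcal/mol. With its second model, going from the gas phase to the SMD (solvation model based on density) continuum model of acetonitrile at B3LYP-D3(BJ)/def2-SVP, in electronic energy, lowers the barrier, counted from the separated molecules, by 1.6 kcal/mol.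

Where does the step lead? The path has a reaction energy of -40.3 kcal/mol in electronic energy between the minima at the two ends of the path at B3LYP-D3(BJ)/def2-SVP in the gas phase. The step shows a reaction energy of -42.8 kcal/mol in electronic energy between the minima at the two ends of the path at ωB97M-V/def2-TZVP//B3LYP-D3(BJ)/def2-SVP in the gas phase.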